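`C[C:6](=[O:2])[CH-:9][N+:8]#[C:5]C1OCCO1>>C[c:6]1[o:2][c:5](C2OCCO2)[n:8][cH:9]1`

`C[C:6](=[O:2])[CH-:9][N+:8]#[C:5]c1ccccn1>>C[c:6]1[o:2][c:5](-c2ccccn2)[n:8][cH:9]1`

The two reactions shown share their class: either one, taken from left to right as drawn, is a ring closure of a C-acyl nitrile ylide to an oxazole.

The single change between the two reactions is the group on C5: the 1,3-dioxolan-2-yl member carries a saturated ring with two oxygen atoms, bound through the carbon between them, and the 2-pyridyl member carries a pyridine ring, bound through the carbon next to its nitrogen. On the left-hand side of each reaction stands an open chain, a nitrile ylide: an acetyl group, with C6 as its carbonyl carbon and O2 as its oxygen, is bonded to C9, C9 to N8, and N8 to C5 by a triple bond. C9 bears a formal negative charge and N8 a formal positive one. On the right-hand side stands a neutral oxazole. That ring has five members. C5-O2 is the new bond, and it closes the ring of O2, C5, N8, C9 and C6. As drawn, no bond breaks. C6-O2 drops to a single bond, C9-C6 rises to a double bond, and the triple bond C5-N8 becomes a double bond. The changed group stands on C5 on both sides, directly on an atom whose bonds change, and on the right-hand side it is a substituent of the oxazole ring at the carbon between O2 and N8.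

The same structures, those optimised in the gas phase, are used in both media; two reaction energies within 1.0 kcal/mol of each other are too close to call; otherwise the more negative one is named as the lower; a reaction energy is, for both members, the difference between the reactant and the product, each at its lowest located minimum, left-hand side subtracted from right-hand side; neither the kind of energy nor the level changes: each number is an electronic reaction energy at B3LYP-D3(BJ)/def2-SVP.

In the gas phase, -38.9 kcal/mol is computed as the reaction energy of the 1,3-dioxolan-2-yl member, -40.8 kcal/mol as that of the 2-pyridyl member, so that the 2-pyridyl member lies 1.9 kcal/mol lower.

The 1,3-dioxolan-2-yl member's reaction energy in a conductor-like polarizable continuum model of acetonitrile amounts to -38.2 kcal/mol, the 2-pyridyl member's to -40.4 kcal/mol: a difference of 2.2 kcal/mol, and the 2-pyridyl member lies lower.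

Subtracting the 1,3-dioxolan-2-yl member's reaction energy from the 2-pyridyl member's gives the energy of a formal exchange: the 2-pyridyl member's reaction forwards, the 1,3-dioxolan-2-yl member's backwards.

Between the gas phase and the conductor-like model of acetonitrile the shifts in reaction energy are +0.7 kcal/mol for the 1,3-dioxolan-2-yl member, +0.4 kcal/mol for the 2-pyridyl member: the difference goes from -1.9 kcal/mol to -2.2 kcal/mol, a change of 0.3 kcal/mol.

Within the class (40 counted pairs from 41 reactions), a pair's difference changes by a median of 0.6 kcal/mol, against 1.2 kcal/mol for a reaction energy alone, both as sizes; in eight pairs out of ten the change is 0.8 kcal/mol or less; of 29 pairs with a lower member in the gas phase, that member is still the lower in the conductor-like model of acetonitrile in 26, the other one in none, and the call is too close in 3; this pair was itself counted for the class.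

On a further pair from this class, no correction is applied: the difference in the gas phase is taken over in the conductor-like model of acetonitrile, and eight times out of ten that misses by 0.8 kcal/mol or less; the ranking is kept in 26 of 29 ranked pairs; for a single reaction energy the median shift is 1.2 kcal/mol: at least twice a difference's 0.6 kcal/mol; the accuracy of the continuum model is not what these counts test.

This pair's own difference changes by 0.3 kcal/mol between the two settings, within the rule's 0.8 kcal/mol; in the gas phase as in the conductor-like model of acetonitrile, the lower reaction energy belongs to the 2-pyridyl member.

How often such an estimate holds was counted on some computed cases of the class; for further cases it may hold less often.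

With the geometries unchanged, a better level, ωB97M-V/def2-TZVP, gives gas-phase reaction energies of -47.0 kcal/mol for the 1,3-dioxolan-2-yl member and -49.1 kcal/mol for the 2-pyridyl member.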